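Could you walk me through this reaction, `C[CH:4]([NH:5][O:6][CH:3]=O)[CH:9](C)C>>C/[CH:4]=[NH+:5]/[O-:6].C[CH:9](C)[CH:3]=O`, and show me where along the way its bonds change?

Gladly, and we start with the drawing alone. In the molecule on the left, `C[CH:4]([NH:5][O:6][CH:3]=O)[CH:9](C)C`, C4 is bonded to a methyl group, to N5 and to C9, and carries one hydrogen. C9 is the branching carbon of an isopropyl group: it bears two methyl groups and is joined to C4. N5 carries a hydrogen and links C4 to O6. O6 in turn is joined to C3, the carbon of a formyl group, which holds its own doubly bonded oxygen. The atoms of interest thus form a chain that runs C9, C4, N5, O6, C3, with C9 and C3 at its two ends.

On the right stand two separate molecules. One is `C/[CH:4]=[NH+:5]/[O-:6]`, where C4 keeps its methyl group, N5 keeps its hydrogen, and the formal charges are positive on N5 and negative on O6. The other is `C[CH:9](C)[CH:3]=O`, where C3 keeps its carbonyl oxygen and is now bonded to C9, which still holds its two methyl groups.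

Compare the two sides and you can name the changes. C9-C3 is the new bond. C4-C9 breaks, and C3-O6 breaks. C4-N5 rises to a double bond. So one bond forms, two break, and the isopropyl group passes from C4 over to the formyl carbon. In the calculation, the transition state has the reacting atoms C3, C4, N5, O6 and C9 in a ring of five atoms.

That leaves three things to settle. How high is the climb? Where on the path does the transition state lie? And do the bonds change together or one after the other?

We need two conventions for the numbers. Unless something else is named, an energy here is an electronic energy at B3LYP-D3(BJ)/def2-SVP in the gas phase, and a barrier is counted from the minimum at the reactant end of the path. For the bonds, the bond orders are of Wiberg's kind, in the IAO basis and the charges are IAO charges.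

Now follow the path from the reactant end. Keep your eye on the three bonds that the drawing says must form or break: C9-C3, C4-C9 and C3-O6. In the calculation, at 50% of the stretch of the path in which the bonds change the electronic energy at B3LYP-D3(BJ)/def2-SVP in the gas phase is 84.8 kcal/mol above the minimum at the reactant end of the path, with C9-C3 at 2.19 Å (bond order 0.35), C4-C9 at 2.58 Å (0.37), C3-O6 at 1.48 Å (0.82).

Where, then, is the top? The transition state lies at 56% of the stretch of the path in which the bonds change, and judged by how far the bond changes have come, the transition state is central. The climb to that saddle point amounts to a barrier of 85.5 kcal/mol in electronic energy above the minimum at the reactant end of the path at B3LYP-D3(BJ)/def2-SVP in the gas phase. Beside it stands a barrier of 92.3 kcal/mol in electronic energy above the minimum at the reactant end of the path at ωB97M-V/def2-TZVP//B3LYP-D3(BJ)/def2-SVP in the gas phase.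

Now the three bonds, one at a time. C4-C9 is half changed at 44% of the stretch of the path in which the bonds change, C9-C3 is half changed at 58% of that stretch, and C3-O6 is half changed at 65% of that stretch. For the two bonds that break, at the transition state, C3-O6 is less advanced than C4-C9. Along the energy profile, the path runs in one stage.

Go on past the saddle point and look at the same three bonds once more, with the atoms C9 and C3 in particular view. Here, at 98% of the stretch of the path in which the bonds change the electronic energy at B3LYP-D3(BJ)/def2-SVP in the gas phase is 57.8 kcal/mol above the minimum at the reactant end of the path, with C9-C3 at 1.63 Å (bond order 0.92), C4-C9 at 2.96 Å (0.01), C3-O6 at 1.99 Å (0.21). At 98% of that stretch the path is not yet at its end: the energy there lies 38.8 kcal/mol above the minimum at the product end of the path. The calculation gives a 19.0 kcal/mol reaction energy in electronic energy between the minima at the two ends of the path at B3LYP-D3(BJ)/def2-SVP in the gas phase.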